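`C[N@@+:6](c1cccnc1)([CH2:4][C:9]#[CH:3])[O-:5]`

Start with what sits on the reacting atoms. N6 carries a formal positive charge and four groups: a methyl group, a pyridine ring joined through carbon, the oxygen O5 with its formal negative charge, and the methylene carbon C4. C4 is bonded to C9, and C9 is triple-bonded to the terminal carbon C3. The reaction as drawn is `C[N@@+:6](c1cccnc1)([CH2:4][C:9]#[CH:3])[O-:5]>>C[N:6](c1cccnc1)[O:5][CH:3]=[C:9]=[CH2:4]`.

The step drawn here, read from left to right, is a [2,3] shift of propargylamine N-oxides to O-allenyl hydroxylamines.

Comparing the two sides settles what must change: C3-O5 forms and C4-N6 breaks. C9-C4 gains double-bond character, and C3-C9 is drawn triple on the left and double on the right. Both formal charges are gone from the product as drawn.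

A sceptic now asks what "the barrier" of this step refers to. Which kind of energy is meant? Counted from which point, and with which method? How far apart do the answers lie?

Every figure needs its terms, and here the level is ωB97M-V/def2-TZVP//B3LYP-D3(BJ)/def2-SVP in the gas phase, energies are told in electronic energy and a barrier is measured from the reactant at its lowest located minimum, save where something else is named. On those terms the calculation finds a barrier that comes to 22.7 kcal/mol in electronic energy above the reactant at its lowest located minimum at ωB97M-V/def2-TZVP//B3LYP-D3(BJ)/def2-SVP in the gas phase.

Does bare electronic energy tell the whole cost? Zero-point energy comes in next, and the step then shows a barrier that comes to 21.0 kcal/mol in electronic energy with zero-point energy above the reactant at its lowest located minimum at ωB97M-V/def2-TZVP//B3LYP-D3(BJ)/def2-SVP in the gas phase. The next quantity is the heat taken up at constant pressure in carrying the reactant to the saddle point. For this enthalpy of activation the step has a barrier that comes to 21.0 kcal/mol in enthalpy above the reactant at its lowest located minimum at ωB97M-V/def2-TZVP//B3LYP-D3(BJ)/def2-SVP in the gas phase.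

What stands once free energy replaces enthalpy? The harmonic treatment yields a barrier that comes to 20.6 kcal/mol in free energy (harmonic, 1 atm) above the reactant at its lowest located minimum at ωB97M-V/def2-TZVP//B3LYP-D3(BJ)/def2-SVP in the gas phase. Handling the low modes after Grimme yields a barrier that comes to 20.9 kcal/mol in free energy (low modes after Grimme, 1 atm) above the reactant at its lowest located minimum at ωB97M-V/def2-TZVP//B3LYP-D3(BJ)/def2-SVP in the gas phase. The standard state remains to be checked. The harmonic treatment there yields a barrier that comes to 20.6 kcal/mol in free energy (harmonic, 1 M) above the reactant at its lowest located minimum at ωB97M-V/def2-TZVP//B3LYP-D3(BJ)/def2-SVP in the gas phase. The Grimme treatment there yields a barrier that comes to 20.9 kcal/mol in free energy (low modes after Grimme, 1 M) above the reactant at its lowest located minimum at ωB97M-V/def2-TZVP//B3LYP-D3(BJ)/def2-SVP in the gas phase.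

What does the change of kind do where the geometries were made? Going from electronic energy to free energy (harmonic, 1 atm) at B3LYP-D3(BJ)/def2-SVP in the gas phase lowers the barrier, counted from the reactant at its lowest located minimum, by 2.1 kcal/mol.

And what of the method itself? Keeping the structures of the saddle point and of the minima on both sides as B3LYP-D3(BJ)/def2-SVP gave them, the barrier in electronic energy above the reactant at its lowest located minimum in the gas phase is 12.7 kcal/mol at B3LYP-D3(BJ)/def2-SVP, 21.3 kcal/mol at ωB97X-D/6-311+G(d,p), 19.1 kcal/mol at ωB97X-D/def2-SVP and 22.7 kcal/mol at ωB97M-V/def2-TZVP. Set against the method that made the geometries, from B3LYP-D3(BJ)/def2-SVP to ωB97X-D/def2-SVP//B3LYP-D3(BJ)/def2-SVP the barrier, counted from the reactant at its lowest located minimum, rises by 6.4 kcal/mol; both barriers are in electronic energy in the gas phase. Against that same method, from B3LYP-D3(BJ)/def2-SVP to ωB97X-D/6-311+G(d,p)//B3LYP-D3(BJ)/def2-SVP the barrier, counted from the reactant at its lowest located minimum, rises by 8.6 kcal/mol; both barriers are in electronic energy in the gas phase.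

Where does the step lead? The step shows a -18.0 kcal/mol reaction energy in electronic energy between the minima at the two ends of the path at ωB97M-V/def2-TZVP//B3LYP-D3(BJ)/def2-SVP in the gas phase. The path also shows a -26.7 kcal/mol reaction energy in electronic energy between the minima at the two ends of the path at B3LYP-D3(BJ)/def2-SVP in the gas phase.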